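`[CH:6]#[N+:1][CH2-:3].c1ccc(CC[C:4]#[CH:5])cc1>>c1ccc(CC[C:4]2=[CH:5][CH2:3][N:1]=[CH:6]2)cc1`

`[CH:6]#[N+:1][CH2-:3].CC(C)OC[C:4]#[CH:5]>>CC(C)OC[C:4]1=[CH:5][CH2:3][N:1]=[CH:6]1`

Read from left to right, both reactions drawn here are of one class: each is a 1,3-dipolar cycloaddition of a nitrile ylide to an alkyne.

The single change between the two structures lies in the alkyne: the benzyl member carries a benzyl group where the isopropoxy member carries an isopropoxy group. In both members that group stands on a methylene carbon bonded to the alkyne carbon C4, next to a reacting atom and on none itself. The other alkyne carbon, C5, bears a hydrogen. The partner is the same nitrile ylide in both members: C6 bears a hydrogen and is triply bonded to N1, and N1 is singly bonded to the methylene carbon C3, with the positive formal charge on N1 and the negative one on C3. Two bonds form, C6-C4 and C3-C5, and no bond is drawn as breaking. C4-C5 is drawn as a double bond in the products, and the carbon-nitrogen triple bond of the ylide is drawn as a double bond there too. Each product is a five-membered ring of four carbons and one nitrogen. In that ring N1 stands between C6 and the methylene C3, and C4 keeps the methylene that carries the benzyl or the isopropoxy group.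

Both kinds of energy rest on the geometries computed at B3LYP-D3(BJ)/def2-SVP, and the harmonic frequencies are computed there too; the level and the medium stay the same throughout: B3LYP-D3(BJ)/def2-SVP, in the gas phase; which barrier is the lower is said only for gaps over 1.0 kcal/mol; a barrier means, for both members, the height above the separated molecules; the free energies are for 298.15 K, each molecule taken as an ideal gas at 1 atm; from two separated molecules a barrier in free energy also counts the free motion that is lost when the two move as one at the saddle point, which the electronic energy leaves out.

The benzyl member's barrier stands at 5.4 kcal/mol and the isopropoxy member's at 4.7 kcal/mol in electronic energy: the two lie 0.7 kcal/mol apart, too close to call.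

In free energy the barrier is 18.8 kcal/mol for the benzyl member and 17.3 kcal/mol for the isopropoxy member: the isopropoxy member has the lower barrier, by 1.5 kcal/mol.

Between electronic energy and free energy the two barriers move by +13.4 kcal/mol (the benzyl member) and +12.6 kcal/mol (the isopropoxy member); with its sign, as the isopropoxy member's barrier less the benzyl member's, the gap reads -0.7 kcal/mol and then -1.5 kcal/mol: a move of 0.8 kcal/mol.

Over 164 counted pairs, made of 191 reactions of this class, a gap moves by 0.5 kcal/mol in the median where a barrier moves by 12.4 kcal/mol (sizes alone), and by 1.1 kcal/mol or less in eight pairs of ten; the order that is called in electronic energy, in 113 pairs, stands in free energy in 100, is turned round in 1 and is too close to call in 12; this pair is among those counted.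

If a further pair of this class is in question, take the gap in electronic energy as the estimate of the gap in free energy, usually to within 1.1 kcal/mol; a single barrier is another matter: its median move, 12.4 kcal/mol, is at least twice the gap's, 0.5 kcal/mol; the 1.1 kcal/mol comes from the spread of the gaps' moves and says nothing of the error of the harmonic treatment.

The gap of this pair moves by 0.8 kcal/mol, which lies within the 1.1 kcal/mol that covers eight cases of ten; the order of the two is too close to call in electronic energy and called in free energy, with the isopropoxy member the lower.

How often such an estimate holds was counted on some computed cases of the class; for further cases it may hold less often.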